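How high is the barrier for `COCc1ccc[n:2]c1.C[C:6]1(C(F)(F)F)[O:9][O:4]1>>COCc1ccc[n+:2]([O-:9])c1.C[C:6](C(F)(F)F)=[O:4]`, and what does its transition state look like?

The forecaster pictured the pyridine nitrogen sending its lone pair into O9 along the axis of the weak peroxide bond. It reasoned that O9-O4 would lengthen as N2-O9 formed, in a displacement at oxygen with the other oxygen leaving. The forecaster expected O9-C6 to give way only afterward, as the ring opened and O4 collapsed onto C6. The forecaster argued that the trifluoromethyl group on C6 would make the peroxide oxygens more electrophilic and would weaken the oxygen-oxygen bond. It judged the methoxymethyl group to be nearly neutral, and it judged the pyridine a decent nucleophile. The forecaster expected a low barrier from so activated an oxidant and so decent a nucleophile. The forecaster reasoned that a strongly exothermic step with an activated electrophile should have an early transition state. It expected N2-O9 to be still long there, and it expected O9-C6 to have barely lengthened from its ring value. The forecaster reasoned that cleavage of O9-C6 would trail the oxygen-oxygen scission.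

Now let us go back to the drawing together.

As drawn, from left to right, this step is an oxidation of a pyridine at nitrogen to its N-oxide by a dioxirane.

Partner A is `COCc1ccc[n:2]c1`, which bears N2, and partner B is `C[C:6]1(C(F)(F)F)[O:9][O:4]1`, which bears O4, C6 and O9.

Look at partner B first. Its three-membered ring holds C6, O4 and O9, and C6 also carries a methyl group and the trifluoromethyl group. Partner A is a six-membered ring with one nitrogen, N2, and the methoxymethyl group on a ring carbon. Read across the arrow and you can count what must change: N2-O9 forms, O9-O4 breaks and O9-C6 breaks, so O9 leaves the ring and ends up as the oxygen on the ring nitrogen of the product. C6 and O4 stay bonded and leave as the ketone, where O4-C6 rises to a double bond.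

Before any energy, a word on the setting: here the level is ωB97X-D/def2-TZVP//B3LYP-D3(BJ)/def2-SVP in the gas phase, energies are told in electronic energy and a barrier is measured from the separated molecules, save where something else is named. The saddle point carries a single imaginary frequency of 327i cm-1, and the path runs in one stage.

Now your first question, the height of the climb. On the geometries optimised at B3LYP-D3(BJ)/def2-SVP, the saddle point's and those of the minima on both sides, the barrier in electronic energy above the separated molecules in the gas phase comes to 5.4 kcal/mol at PBE0-D3(BJ)/def2-SVP, 13.1 kcal/mol at ωB97M-V/def2-TZVP, 8.1 kcal/mol at ωB97X-D/6-311+G(d,p) and 12.4 kcal/mol at ωB97X-D/def2-TZVP. The blind forecast of 10.0 kcal/mol for the barrier in electronic energy above the separated molecules at ωB97X-D/def2-TZVP//B3LYP-D3(BJ)/def2-SVP in the gas phase proved 2.4 kcal/mol too low.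

Now compare the two ends of the step. The whole step comes with a -31.8 kcal/mol reaction energy in electronic energy between the separate, relaxed molecules of the two sides at ωB97X-D/def2-TZVP//B3LYP-D3(BJ)/def2-SVP in the gas phase.

Next, look at what each partner pays for reaching its saddle-point shape. The electronic distortion energy of partner A at B3LYP-D3(BJ)/def2-SVP in the gas phase, 2.2 kcal/mol, is smaller than that of partner B, 28.5 kcal/mol. Then comes the contact between them, an electronic interaction energy of -30.0 kcal/mol between the two distorted partners at the transition state at B3LYP-D3(BJ)/def2-SVP in the gas phase.

Which way does the charge run? You can begin with the frontier orbitals. Partner A offers the HOMO of partner A at -6.8 eV at B3LYP-D3(BJ)/def2-SVP, and partner B offers the LUMO of partner B at -1.4 eV at B3LYP-D3(BJ)/def2-SVP. Setting both pairings side by side, the gap from the HOMO of partner B to the LUMO of partner A at B3LYP-D3(BJ)/def2-SVP, 7.3 eV, is larger than the gap from the HOMO of partner A to the LUMO of partner B at B3LYP-D3(BJ)/def2-SVP, 5.4 eV.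

To follow the charge itself we need a convention: charges are IAO charges and bond orders are Wiberg bond orders in the IAO basis, at B3LYP-D3(BJ)/def2-SVP. Partner A has given up 0.47 e of charge at the transition state, and partner B has taken up 0.47 e of charge at the transition state. On the nitrogen, the path starts with N2 with a charge of -0.28 e at the reactant end of the path, and the transition state has N2 with a charge of -0.02 e at the transition state. The other ring oxygen starts with O4 with a charge of -0.23 e at the reactant end of the path and arrives with O4 with a charge of -0.46 e at the transition state.

Now the geometry, one bond at a time, starting with the new bond on nitrogen. Its path ends with an N2-O9 distance of 1.28 Å at the product end of the path, and the transition state has an N2-O9 distance of 1.83 Å at the transition state. The forecast of 1.95 Å for N2-O9 proved 0.12 Å too long, which counts as a hit.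

Turn to the ring bond that also breaks. Its path starts with an O9-C6 distance of 1.37 Å at the reactant end of the path, and the transition state has an O9-C6 distance of 1.43 Å at the transition state. The forecast of 1.45 Å for O9-C6 proved 0.02 Å too long, which counts as a hit. The peroxide bond starts with an O9-O4 distance of 1.50 Å at the reactant end of the path and reaches an O9-O4 distance of 1.91 Å at the transition state.

One question remains, how far each bond has come. N2-O9 stands at 38% of its change in bond order, and O9-O4 stands at 53% of its change in bond order. The ring bond is the other case: O9-C6 stands at 10% of its change in bond order. In bond orders, the bond order of O9-C6 at the transition state, 0.85, is larger than that of O9-O4, 0.47. Across the set, the three forming and breaking bonds have made 34% of their change in bond order on average at the transition state. The blind forecast that the transition state would be early holds: the transition state is early.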